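`COc1cccc([C:9](=[O:5])[CH:7]=[C:8]=[O:3])c1.C[C:4]#[CH:6]>>COc1cccc(-[c:9]2[o:5][cH:6][c:4](C)[c:8](=[O:3])[cH:7]2)c1`

`c1cc([C:9]([CH:7]=[C:8]=[O:3])=[O:5])ccn1.C[C:4]#[CH:6]>>C[c:4]1[c:8](=[O:3])[cH:7][c:9](-c2ccncc2)[o:5][cH:6]1`

The pair shown is made of two reactions of a single class: from left to right as drawn, a [4+2] cycloaddition of an alpha-oxoketene with an alkyne to a 4H-pyran-4-one each time.

The single change between the two structures is the group on C9: a 3-methoxyphenyl group in the 3-methoxyphenyl member, a 4-pyridyl group in the 4-pyridyl member. The left-hand side of each reaction holds two molecules. One is the alpha-oxoketene, in which C9 carries the carbonyl oxygen O5 and is joined through C7 to the ketene carbon C8, which bears O3. The other is propyne, with a triple bond between C4 and C6 and its methyl group on C4. The right-hand side of each reaction holds one molecule, with a six-membered ring made up of O5, C6, C4, C8, C7 and C9. This ring has two new bonds, O5-C6 and C8-C4, and no connection between atoms of the left-hand side is gone. O5-C9 drops to a single bond, C7-C8 drops to a single bond, and C9-C7 rises to a double bond. C6-C4, triple on the left-hand side, is a double bond in the ring. The changed group stands on C9 on both sides, and so sits directly on an atom whose bonds change. On the right-hand side, that atom lies in the ring between O5 and C7. The methoxy group stands meta to the ring carbon bonded to C9, and the pyridine nitrogen stands para to it; both are further off from the atoms whose bonds change.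

A reaction energy is, for both members, the difference between the separate, relaxed molecules of the two sides, left-hand side subtracted from right-hand side; two reaction energies within 1.0 kcal/mol of each other are too close to call; otherwise the more negative one is named as the lower; only the medium changes; the reaction energies stay electronic and at B3LYP-D3(BJ)/def2-SVP; the same structures, those optimised in the gas phase, are used in both media.

The 3-methoxyphenyl member's reaction energy in the gas phase amounts to -62.0 kcal/mol, the 4-pyridyl member's to -63.1 kcal/mol: a difference of 1.1 kcal/mol, and the 4-pyridyl member lies lower.

In a conductor-like polarizable continuum model of toluene the reaction energy of the 3-methoxyphenyl member is -61.4 kcal/mol and that of the 4-pyridyl member -62.4 kcal/mol; with a difference of 1.0 kcal/mol no lower member is named.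

The difference, the 4-pyridyl member's reaction energy less the 3-methoxyphenyl member's, is itself a reaction energy: that of a formal exchange, the 4-pyridyl member's reaction run forwards and the 3-methoxyphenyl member's run backwards.

The 3-methoxyphenyl member's reaction energy shifts by +0.6 kcal/mol between the gas phase and the conductor-like model of toluene; the 4-pyridyl member's shifts by +0.7 kcal/mol; the difference between the two changes by 0.1 kcal/mol, from -1.1 kcal/mol to -1.0 kcal/mol.

For this class the count runs over 333 pairs, which draw on 229 reactions: this change of medium shifts a reaction energy by 0.6 kcal/mol and the difference within a pair by 0.2 kcal/mol, median sizes; in eight pairs out of ten the difference changes by at most 0.5 kcal/mol; 217 pairs can be ranked in the gas phase, and in the conductor-like model of toluene the ranking is unchanged in 207, reversed in none and lost, as too close, in 10; this pair is part of that count.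

For one more pair from the class, the difference in the gas phase serves as the estimate in the conductor-like model of toluene, to within 0.5 kcal/mol eight times out of ten; in 207 of the 217 ranked pairs the lower member stays the same; single reaction energies are shifted at least twice as much, 0.6 kcal/mol against 0.2 kcal/mol in the median; the 0.5 kcal/mol reflects how the differences scatter, not how accurate the continuum model is.

Carried over unchanged, this pair's difference would be off by 0.1 kcal/mol, within the 0.5 kcal/mol allowed; the 4-pyridyl member lies lower in the gas phase, while in the conductor-like model of toluene no lower member can be named.

How often such an estimate holds was counted on some computed cases of the class; for further cases it may hold less often.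

With the geometries unchanged, a better level, ωB97M-V/def2-TZVP, gives gas-phase reaction energies of -55.0 kcal/mol for the 3-methoxyphenyl member and -56.1 kcal/mol for the 4-pyridyl member.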